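Student: If I draw this alkene and ask it to give up dihydrogen, what happens along the way, and how high is the climb?

Tutor: Start with what the drawing shows. The reactant is `CCC=C(C)C`, with labels `C[C:7](=[CH:4][CH2:9]C)[CH3:8]`. The double bond lies between C7 and C4. C7 carries two methyl groups, and one of them is C8, which holds H8. C4 carries one hydrogen and is joined to C9, a methylene carbon that holds H9 and bears a methyl group of its own. Both carbons that give up a hydrogen are therefore neighbours of the double bond, one on each side.

Now the bonds. C9-H9 breaks and C8-H8 breaks, while H9-H8 forms and leaves as `[H][H]`. In the carbon chain, C9-C4 rises to a double bond, C7-C4 drops to a single bond, and C8-C7 rises to a double bond. What remains is the diene `C=C(C)/C=C\C`. At the transition state the reacting atoms form a ring of six atoms.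

Before any numbers, here is how a forecaster who saw only the structures argued. The forecaster reasoned that six electrons move around a cyclic array, so the path should pass over a single transition state with no intermediate. It reasoned that two carbon-hydrogen bonds are traded for one bond between the hydrogens and one extra pi bond, so the step should cost energy. The forecaster concluded that the transition state should then look like the products. Without a special driving force in the diene, the barrier was expected to lie above the reaction energy. On the sequence, the forecaster argued that the methyl group on C9 should steady partial positive or radical character there better than the primary carbon C8 could. It thought that C9-H9 would therefore stretch sooner, with C8-H8 expected to catch up near the top.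

Now we walk the path. Two conventions come at the start: barriers are counted from the minimum at the reactant end of the path; unless something else is named they are given in electronic energy, in the gas phase, at B3LYP-D3(BJ)/def2-SVP, and bond orders are Wiberg bond orders in the IAO basis and charges are IAO charges.

Look at the two hydrogens and the carbons that hold them, close to the start of the stretch: 6% into the stretch of the path in which the bonds change, the electronic energy at B3LYP-D3(BJ)/def2-SVP in the gas phase stands at 29.4 kcal/mol above the minimum at the reactant end of the path; H9-H8 is 1.50 Å long (bond order 0.05), C9-H9 is 1.21 Å long (0.86), C8-H8 is 1.22 Å long (0.88).

The next thing to watch is the distance between the two hydrogens, set beside the two carbon-hydrogen distances, at the top of the profile. There, 46% into that stretch the energy stands at 66.4 kcal/mol; H9-H8 is 0.92 Å long (bond order 0.60), C9-H9 is 1.65 Å long (0.31), C8-H8 is 1.67 Å long (0.32).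

Where is the saddle point on this stretch? The transition state lies at 46% of the stretch of the path in which the bonds change. Regarding its position, the blind forecast that the transition state would be late holds: judged by how far the bond changes have come, the transition state is late.

What about the two carbon-hydrogen bonds at that point? In the optimised saddle point, at the transition state, C9-H9 and C8-H8 are about equally far along. Turning to the sequence: the blind forecast that C9-H9 would change before C8-H8 along the path does not hold: along the path C9-H9 and C8-H8 change together. The bond between the hydrogens belongs to the same motion, for the computed path shows that along the path C9-H9 and H9-H8 change together, and along the path C8-H8 and H9-H8 change together. The blind forecast that the path would run in one stage holds: along the path the bonds change in one stage.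

That leaves your question about the height. The calculation finds a barrier in electronic energy above the minimum at the reactant end of the path at B3LYP-D3(BJ)/def2-SVP in the gas phase that comes to 66.4 kcal/mol. A single-point energy on the same geometries yields a barrier in electronic energy above the minimum at the reactant end of the path at ωB97M-V/def2-TZVP//B3LYP-D3(BJ)/def2-SVP in the gas phase that comes to 72.6 kcal/mol. As for the height, the blind forecast of 68.0 kcal/mol for the barrier in electronic energy above the minimum at the reactant end of the path at B3LYP-D3(BJ)/def2-SVP in the gas phase lies 1.6 kcal/mol over the calculated value and counts as a hit.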